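`Fc1c(F)c(F)c([C:4]#[N+:9][S-:2])c(F)c1F.CO[C:7]#[C:8]C`

Start with the reacting atoms as drawn. C4 bears a pentafluorophenyl ring and is joined by a triple bond to N9, and N9 carries the terminal sulfur S2. In the other partner, C7 bears a methoxy group, C8 bears a methyl group, and a triple bond joins the two. The reaction as drawn is `Fc1c(F)c(F)c([C:4]#[N+:9][S-:2])c(F)c1F.CO[C:7]#[C:8]C>>CO[c:7]1[c:4](-c2c(F)c(F)c(F)c(F)c2F)[n:9][s:2][c:8]1C`. As drawn, from left to right, this step is a 1,3-dipolar cycloaddition of a nitrile sulfide to an alkyne. The bonds C4-C7 and S2-C8 form. The product holds a five-membered ring.

What should the step release, and what should it cost? The forecaster reasoned that the step should run downhill because two new sigma bonds and the stabilised ring should more than repay the two pi bonds lost. It thought the dipole a high-energy, weakly bound species. The forecaster reasoned that the pentafluorophenyl ring should pull electron density out of the dipole and make C4 electrophilic. It reasoned that the methoxy group should enrich the alkyne and put the largest filled-orbital amplitude on C8. The forecaster judged the pairing of C4 with C7 a mismatch that should raise the barrier somewhat. The forecaster expected the polarization of both partners to keep the barrier in check.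

How high is the saddle point? Energies are given in electronic energy at ωB97M-V/def2-TZVP//B3LYP-D3(BJ)/def2-SVP in the gas phase, unless something else is named, and a barrier is counted from the separated molecules. The calculation sets the climb at a barrier of 11.0 kcal/mol in electronic energy above the separated molecules at ωB97M-V/def2-TZVP//B3LYP-D3(BJ)/def2-SVP in the gas phase. On the height of the saddle point, the blind forecast of 14.0 kcal/mol for the barrier in electronic energy above the separated molecules at ωB97M-V/def2-TZVP//B3LYP-D3(BJ)/def2-SVP in the gas phase came out 3.0 kcal/mol too high.

What does the climb become in the other kinds of energy? Next comes a barrier of 11.6 kcal/mol in electronic energy with zero-point energy above the separated molecules at ωB97M-V/def2-TZVP//B3LYP-D3(BJ)/def2-SVP in the gas phase. Beyond it stands a barrier of 11.3 kcal/mol in enthalpy above the separated molecules at ωB97M-V/def2-TZVP//B3LYP-D3(BJ)/def2-SVP in the gas phase. The quantity that enters the rate constant is the difference between the saddle point and the starting point with thermal motion and temperature counted in. The harmonic treatment yields a barrier of 24.3 kcal/mol in free energy (harmonic, 1 atm) above the separated molecules at ωB97M-V/def2-TZVP//B3LYP-D3(BJ)/def2-SVP in the gas phase. Grimme's treatment of the low modes yields a barrier of 25.1 kcal/mol in free energy (low modes after Grimme, 1 atm) above the separated molecules at ωB97M-V/def2-TZVP//B3LYP-D3(BJ)/def2-SVP in the gas phase. The other standard state leaves a barrier of 22.4 kcal/mol in free energy (harmonic, 1 M) above the separated molecules at ωB97M-V/def2-TZVP//B3LYP-D3(BJ)/def2-SVP in the gas phase. With the low modes treated the same way, the count gives a barrier of 23.2 kcal/mol in free energy (low modes after Grimme, 1 M) above the separated molecules at ωB97M-V/def2-TZVP//B3LYP-D3(BJ)/def2-SVP in the gas phase.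

From where is the climb counted? The two partners can also start from their complex, the minimum at the reactant end of the path. Counted from the complex of the two partners the barrier in electronic energy at B3LYP-D3(BJ)/def2-SVP in the gas phase is 10.8 kcal/mol higher than counted from the separated molecules. One caution: in a basis of this size each partner borrows the other's basis functions once the two are close, which lowers the complex and the transition state by a few kcal/mol against the separated molecules (basis-set superposition). How high does the saddle point stand over that complex with the energies used so far? The calculation has a barrier of 19.1 kcal/mol in electronic energy above the complex of the two partners at ωB97M-V/def2-TZVP//B3LYP-D3(BJ)/def2-SVP in the gas phase. Low modes and standard state as before give a barrier of 20.0 kcal/mol in free energy (low modes after Grimme, 1 M) above the complex of the two partners at ωB97M-V/def2-TZVP//B3LYP-D3(BJ)/def2-SVP in the gas phase.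

Where does the step lead? The path closes with a -73.2 kcal/mol reaction energy in electronic energy between the minima at the two ends of the path at B3LYP-D3(BJ)/def2-SVP in the gas phase. The same two ends show a -85.8 kcal/mol reaction energy in electronic energy between the minima at the two ends of the path at ωB97M-V/def2-TZVP//B3LYP-D3(BJ)/def2-SVP in the gas phase. The two sides have a -93.8 kcal/mol reaction energy in electronic energy between the separate, relaxed molecules of the two sides at ωB97M-V/def2-TZVP//B3LYP-D3(BJ)/def2-SVP in the gas phase. The blind forecast of -62.0 kcal/mol for the reaction energy in electronic energy between the separate, relaxed molecules of the two sides at ωB97M-V/def2-TZVP//B3LYP-D3(BJ)/def2-SVP in the gas phase came out 31.8 kcal/mol too high.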